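I read the drawing before anything else: `CC(=O)C1(C(C)=O)C[CH:5]([S@@:6](C)=[O:9])[CH2:2]1>>CC(=O)C1(C(C)=O)C[CH:5]=[CH:2]1.C[S:6][OH:9]`. C5 carries S6, and S6 carries a methyl group and O9. C2 stands next to C5 and carries H2. The other ring neighbour of C2 is a carbon with two acetyl groups. A methylene group links that carbon to C5. The ring as drawn holds four carbons.

I take the changes straight from the two sides. H2-O9 forms. H2-C2 breaks. C5-S6 breaks. C2-C5 rises to a double bond.

The step drawn here, read from left to right, is a sulfoxide syn elimination.

What should the climb cost? The forecaster pictured O9 reaching back to H2 through a cyclic arrangement with no charges developing. It reasoned that the ring would impose no conformational penalty. The forecaster judged the two acetyl groups too far from C5 to matter, so it expected a barrier close to that of a plain secondary alkyl sulfoxide. The forecaster reasoned that the methyl group on S6 offered the departing fragment no extra stabilisation.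

What about the far side of the step? The forecaster argued that trading the carbon-sulfur and carbon-hydrogen bonds for a carbon-carbon pi bond and an oxygen-hydrogen bond would cost energy. It assumed that the sulfur-oxygen double bond would drop to a single bond. It expected the ring double bond to add to that cost. So the products should lie above the reactant in electronic energy.

Now I need a number, and a convention for it. Here the level is ωB97M-V/def2-TZVP//B3LYP-D3(BJ)/def2-SVP in the gas phase, energies are told in electronic energy and a barrier is measured from the reactant at its lowest located minimum, save where something else is named.

How high is the climb? The calculation gives a 41.0 kcal/mol barrier in electronic energy above the reactant at its lowest located minimum at ωB97M-V/def2-TZVP//B3LYP-D3(BJ)/def2-SVP in the gas phase. The blind forecast of 27.0 kcal/mol for the barrier in electronic energy above the reactant at its lowest located minimum at ωB97M-V/def2-TZVP//B3LYP-D3(BJ)/def2-SVP in the gas phase came out 14.0 kcal/mol too low.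

Where does the count start? So far I have used the reactant at its lowest located minimum. The minimum at the reactant end of the path is a starting point of its own. Counted from there, I get a 41.0 kcal/mol barrier in electronic energy above the minimum at the reactant end of the path at ωB97M-V/def2-TZVP//B3LYP-D3(BJ)/def2-SVP in the gas phase.

Now the method. I keep the structures and change only the level. Level after level on the same structures (the saddle point and the minima on both sides, from B3LYP-D3(BJ)/def2-SVP), the barrier in electronic energy above the reactant at its lowest located minimum in the gas phase reads 29.1 kcal/mol at B3LYP-D3(BJ)/def2-SVP, 33.2 kcal/mol at B3LYP-D3(BJ)/6-31G(d), 36.3 kcal/mol at B3LYP-D3(BJ)/def2-TZVP, 35.6 kcal/mol at ωB97X-D/6-311+G(d,p) and 41.0 kcal/mol at ωB97M-V/def2-TZVP.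

I take the shifts one at a time. Set against B3LYP-D3(BJ)/def2-SVP, B3LYP-D3(BJ)/6-31G(d)//B3LYP-D3(BJ)/def2-SVP raises the barrier, counted from the reactant at its lowest located minimum, by 4.1 kcal/mol; both barriers are in electronic energy in the gas phase. Next, set against B3LYP-D3(BJ)/def2-SVP, B3LYP-D3(BJ)/def2-TZVP//B3LYP-D3(BJ)/def2-SVP raises the barrier, counted from the reactant at its lowest located minimum, by 7.2 kcal/mol; both barriers are in electronic energy in the gas phase. The third shift is this: set against B3LYP-D3(BJ)/def2-SVP, ωB97X-D/6-311+G(d,p)//B3LYP-D3(BJ)/def2-SVP raises the barrier, counted from the reactant at its lowest located minimum, by 6.5 kcal/mol; both barriers are in electronic energy in the gas phase.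

Last I change the medium. Going from the gas phase to a conductor-like polarizable continuum model of acetonitrile at B3LYP-D3(BJ)/def2-SVP, in electronic energy, raises the barrier, counted from the reactant at its lowest located minimum, by 2.3 kcal/mol. With a second model, going from the gas phase to the SMD (solvation model based on density) continuum model of acetonitrile at B3LYP-D3(BJ)/def2-SVP, in electronic energy, raises the barrier, counted from the reactant at its lowest located minimum, by 1.5 kcal/mol. I turn to the other medium. Going from the gas phase to a conductor-like polarizable continuum model of toluene at B3LYP-D3(BJ)/def2-SVP, in electronic energy, raises the barrier, counted from the reactant at its lowest located minimum, by 1.2 kcal/mol. With its second model, going from the gas phase to the SMD (solvation model based on density) continuum model of toluene at B3LYP-D3(BJ)/def2-SVP, in electronic energy, moves the barrier, counted from the reactant at its lowest located minimum, by 0.4 kcal/mol: the two values count as about the same.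

Where does the step lead? I get a reaction energy that comes to 12.6 kcal/mol in electronic energy between the minima at the two ends of the path at B3LYP-D3(BJ)/def2-SVP in the gas phase. The calculation finds a reaction energy that comes to 22.2 kcal/mol in electronic energy between the minima at the two ends of the path at ωB97M-V/def2-TZVP//B3LYP-D3(BJ)/def2-SVP in the gas phase. I also have a reaction energy that comes to 28.2 kcal/mol in electronic energy between the separate, relaxed molecules of the two sides at ωB97M-V/def2-TZVP//B3LYP-D3(BJ)/def2-SVP in the gas phase. The blind forecast of 8.0 kcal/mol for the reaction energy in electronic energy between the separate, relaxed molecules of the two sides at ωB97M-V/def2-TZVP//B3LYP-D3(BJ)/def2-SVP in the gas phase came out 20.2 kcal/mol too low.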